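The reaction as drawn is `C/[N:1]=[C:2](\c1cc(F)cc(F)c1)[O:8][C:5](C)=O>>C[N:1]([C:2](c1cc(F)cc(F)c1)=[O:8])[C:5](C)=O`. As drawn, from left to right, this step is a Mumm rearrangement.

In the reactant, N1 carries a methyl group and is joined by a double bond to C2. Besides that double bond, C2 carries a phenyl ring with two fluorine atoms, each in a meta position to C2, and a single bond to O8. O8 is a bridging oxygen atom, bonded to C2 on one side and to C5 on the other. C5 is the carbonyl carbon of an acetyl group: it bears a methyl group and a doubly bonded oxygen atom. That oxygen atom carries no label and stays doubly bonded to C5 on both sides of the arrow. N1 bears no hydrogen atom, and neither molecule has a formal charge. Reactant and product are isomers, with the same atoms joined differently.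

The acetyl group leaves O8 and arrives on N1, two atoms that are both bonded to C2. O8-C5 breaks and N1-C5 forms. In the same step, C2-O8 rises to a double bond and C2-N1 drops to a single bond. The fluorinated ring and both methyl groups stay as drawn.

The product is an imide, and its new bond is N1-C5. N1 now bears three carbon atoms: its methyl group, C2 and C5. C2 is now a carbonyl carbon, with O8 as its carbonyl oxygen atom.

Electronic energies in the gas phase, barriers from the reactant at its lowest located minimum; both levels on geometries from B3LYP-D3(BJ)/def2-SVP. From B3LYP/def2-SVP to B3LYP-D3(BJ)/def2-SVP this step's barrier goes from 17.3 kcal/mol to 17.6 kcal/mol: by +0.3 kcal/mol. Its class, 96 steps computed alike, has a median of -0.9 kcal/mol for that change, with eight of ten from -1.9 kcal/mol to +0.3 kcal/mol: this step lies at the upper edge of that span. The barrier at B3LYP/def2-SVP with the class's median added came within 1.2 kcal/mol of the barrier at B3LYP-D3(BJ)/def2-SVP in eight of ten or more of these steps: allow for as much on a next step of the class. For this step the sum is 16.4 kcal/mol and the barrier at B3LYP-D3(BJ)/def2-SVP 17.6 kcal/mol: 1.2 kcal/mol apart, within the allowance; without the median added the miss is 0.3 kcal/mol; this step is itself among the 96 steps counted.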